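Bonds to make and break, read off `CCC[C:9]1=[C:3](C)[N:7](C)[C:4](=[O:8])[C:2]1=O>>CCC[C:9](/[C:3](C)=[N:7]/C)=[C:2]=O.[C-:4]#[O+:8]`: N7-C4 and C4-C2 break, and no two atoms that stand apart on the left get a new bond on the right. As drawn, from left to right, this step is a loss of carbon monoxide from a pyrrole-2,3-dione to an imidoylketene. The left side is one molecule, a five-membered ring of four carbon atoms and one nitrogen atom, with no formal charges. C4 and O8 form the carbonyl group between N7 and C2. On the right they are a molecule of their own, carbon monoxide, drawn with a triple bond between C4 and O8, a negative formal charge on C4 and a positive one on O8. The other product is an open chain with the atoms N7, C3, C9 and C2 in that sequence, and it too has no formal charges. C2-C9 rises to a double bond, and C2 is the middle carbon of the ketene unit. N7-C3 rises to a double bond, and this is the link that makes the imidoyl part. C9-C3, the carbon-carbon double bond of the ring, drops to a single bond. At the reacting atoms, C9 carries a propyl group, C3 a methyl group and N7 a methyl group. A reaction energy here is the product side's energy less the reactant side's, taken between the separate, relaxed molecules of the two sides; the class is one in which one molecule becomes two; everything here is at B3LYP-D3(BJ)/def2-SVP in the gas phase, the geometries and harmonic frequencies too. This step has an electronic reaction energy of 43.6 kcal/mol; with zero-point energy it stands at 38.9 kcal/mol: a correction of -4.7 kcal/mol. Every vibration keeps some energy even at absolute zero, its zero-point energy; where one molecule splits, some of its vibrations turn into translation and rotation of the two parts, which takes from the product side's zero-point energy. Whatever the class, over 8,144 computed steps in which one molecule becomes two, the largest with 24 non-hydrogen atoms, the median of the corrections is -3.8 kcal/mol and four in five fall between -5.0 kcal/mol and -2.4 kcal/mol; for any such step of a class not counted here: take 3.8 kcal/mol off its electronic reaction energy; margin 1.4 kcal/mol. Within the class, over 226 counted steps, the correction has its median at -4.8 kcal/mol; -5.1 kcal/mol to -4.6 kcal/mol holds four of five; this step lies inside that range. On a further step of the class the estimate of the reaction energy with zero-point energy is its electronic reaction energy less 4.8 kcal/mol, give or take 0.3 kcal/mol, that range's farthest reach from its median; both margins are on the correction between the two kinds of energy, neither on the level's own error. On this step the coarser rule gives 39.8 kcal/mol against 38.9 kcal/mol computed: 0.9 kcal/mol apart, inside the coarser rule's margin of 1.4 kcal/mol. The class's rule on this step: 43.6 kcal/mol less 4.8 kcal/mol gives 38.8 kcal/mol, 0.1 kcal/mol from the computed 38.9 kcal/mol, inside the class's margin of 0.3 kcal/mol; on this step the class's rule is the closer of the two. B3LYP-D3(BJ)/def2-SVP puts this step's electronic reaction energy too high: on the same geometries ωB97M-V/def2-TZVP gives +33.5 kcal/mol.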